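`C[C@H]1C[C@H:5]1[C:8]#[N:9]`

The bond C5-N9 has to be made and the bond C5-C8 has to be broken in the reaction `C[C@H]1C[C@H:5]1[C:8]#[N:9]>>C[C@H]1C[C@H:5]1[N+:9]#[C-:8]`. The bonds that change in this step: a carbon-nitrogen bond forms and a carbon-carbon bond breaks; the members of its class, steps that start from one molecule, drawn from two public data sets and recomputed here, share this pattern. For the class it counts which bonds change and which of them share an atom, nothing else in the molecule; no member has more than 10 non-hydrogen atoms. Reactant and product are isomers, and no other molecule takes part in the reaction as drawn. The reactant is a cyclopropane with substituents on two of its ring carbons. Its three-membered ring consists of C5, a methylene carbon and a carbon that bears a methyl group. C5 carries one hydrogen and the cyano group, in which C8 is attached to C5 and joined to N9 by a triple bond. C8 bears no hydrogen, N9 is a terminal atom, and neither has a formal charge in the drawing. C5 is a stereocentre with its configuration specified, as is the ring carbon that bears the methyl group. Both bonds that change end at C5, and their other ends, C8 and N9, are the two atoms of the triple bond. C5-C8 breaks and C5-N9 forms. The product bears an isocyano group on C5: N9, attached to C5, carries a formal positive charge and is triply bonded to C8, a terminal carbon with a formal negative charge. One level throughout, B3LYP-D3(BJ)/def2-SVP, gas phase, geometries and harmonic frequencies included; in this class one molecule passes through the saddle point; each barrier is taken from the minimum at the reactant end of the path. At absolute zero the vibrations still hold energy, the zero-point energy; its change up to the saddle point corrects the electronic barrier. This step's barrier goes from 65.2 kcal/mol in electronic energy to 63.2 kcal/mol with zero-point energy: by -2.0 kcal/mol. Counted over 250 of the class's steps, the correction has a median of -2.1 kcal/mol; the middle four fifths reach from -3.1 kcal/mol to -1.7 kcal/mol; the step told here lies inside that range. A margin of 1.0 kcal/mol around the electronic barrier less 2.1 kcal/mol took in at least four in five of these steps: keep it for a further step. The rule's answer for this step is 63.1 kcal/mol, the calculated barrier 63.2 kcal/mol; they part by 0.1 kcal/mol: inside the margin.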